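A: Take `C[CH:4](C)[C@@:5](C)(N)[C:9](N)=O>>C[C:4](C)=[C:5](C)N.N[CH:9]=O`. The forecaster thought of a four-centre fragmentation at once.

B: What can be read off the drawing?

A: H4 is bonded to C4, the methine carbon of the isopropyl group. C4 is joined to C5, which also carries a methyl group and an amino group, and C5 is joined to C9, the amide carbon. In the same step C9-H4 forms, C4-H4 breaks, C5-C9 breaks and C5-C4 rises to a double bond. The products are `CC(C)=C(C)N` and `NC=O`.

B: What would the reacting atoms look like to someone with only these structures?

A: The forecaster reasoned that H4, C4, C5 and C9 would form a closed ring of four atoms. The forecaster judged this arrangement to be electronically disfavoured. H4 would have to bridge two carbons with C5 between them, and the forecaster expected acute angles at C4 and C9 and poor overlap.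

B: Would the substituents rescue it?

A: The amino group on C5 should stabilise the new double bond, and the amide carbonyl should make C9 a reasonable hydride acceptor. The forecaster judged that this help would stay limited.

B: What would the balance of bonds be?

A: The forecaster reasoned that a carbon-carbon single bond and a methine carbon-hydrogen bond would be lost, and that only a pi bond and an aldehyde-type carbon-hydrogen bond would be gained. The forecaster concluded that the step should cost energy. The four-centre topology and that cost should both push the barrier up.

B: And the geometry?

A: The forecaster pictured C5-C9 stretched beyond its normal length and C9-H4 partly made. The forecaster pictured H4 roughly between the two carbons. The forecaster concluded that the transition state would be central.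

B: Now the calculation. What does the whole step cost?

A: Energies are given in electronic energy at ωB97M-V/def2-TZVP//B3LYP-D3(BJ)/def2-SVP in the gas phase, unless something else is named, and a barrier is counted from the minimum at the reactant end of the path. The calculation gives a reaction energy in electronic energy between the minima at the two ends of the path at ωB97M-V/def2-TZVP//B3LYP-D3(BJ)/def2-SVP in the gas phase that comes to 20.0 kcal/mol.

B: How high is the climb?

A: The calculation finds a barrier of 91.0 kcal/mol in electronic energy above the minimum at the reactant end of the path at ωB97M-V/def2-TZVP//B3LYP-D3(BJ)/def2-SVP in the gas phase. The blind forecast of 78.0 kcal/mol for the barrier in electronic energy above the minimum at the reactant end of the path at ωB97M-V/def2-TZVP//B3LYP-D3(BJ)/def2-SVP in the gas phase lies 13.0 kcal/mol under the calculated value.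

B: Take C5-C9 next. How far has it stretched?

A: The optimised structures have C5-C9 at 1.56 Å at the reactant end of the path and C5-C9 at 1.72 Å at the transition state. The forecast of 2.15 Å for C5-C9 is 0.43 Å longer than the calculated value.

B: And the new bond on C9?

A: Along the path come C9-H4 at 1.11 Å at the product end of the path and C9-H4 at 1.22 Å at the transition state. The forecast of 1.42 Å for C9-H4 is 0.20 Å longer than the calculated value.

B: Where does that leave the bond H4 is departing from?

A: On that side stand C4-H4 at 1.11 Å at the reactant end of the path and C4-H4 at 1.72 Å at the transition state. C9-H4 at the transition state, 1.22 Å, is shorter than C4-H4, 1.72 Å.

B: How do the charges move?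

A: Charges are IAO charges and bond orders are Wiberg bond orders in the IAO basis, at B3LYP-D3(BJ)/def2-SVP. The structures show C4 with a charge of -0.07 e at the reactant end of the path and C4 with a charge of 0.19 e at the transition state. Beside them stand C9 with a charge of 0.41 e at the reactant end of the path and C9 with a charge of 0.30 e at the transition state. The migrating atom has H4 with a charge of 0.10 e at the reactant end of the path and H4 with a charge of 0.04 e at the transition state.

B: How far have the bonds come in bond order?

A: The forming and breaking bonds carry a bond order of 0.67 for C9-H4, a bond order of 0.19 for C4-H4 and a bond order of 0.67 for C5-C9. The bond order of C5-C9 at the transition state, 0.67, is larger than that of C4-H4, 0.19.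

B: And C5-C4, which gains double-bond character?

A: It carries a bond order of 1.05 for C5-C4 at the transition state.

B: What share of the whole change is that for each bond?

A: C9-H4 has made 75% of its change in bond order, and C4-H4 has made 80% of its change in bond order. C5-C9 has made 27% of its change in bond order.

B: And the three as a group?

A: On average the three forming and breaking bonds stand at 60% of their change in bond order, with a synchronicity of 0.72 at the transition state.

B: How does the path run?

A: The path runs in one stage. Along the path C9-H4 changes before C5-C9, and along the path C4-H4 changes before C5-C9.

B: What kind of transition state is it, then?

A: The blind forecast that the transition state would be central does not hold: this is a late transition state.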